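`c1cncc(-[c:12]2[c:6]([O:4][CH2:5][CH:1]=[CH2:2])[cH:11]c[cH:8][cH:10]2)c1`

A: We stand at the reactant end of the path, with an aryl ether. A benzene ring carries oxygen O4 on C6 and a pyridine ring on the neighbouring C12. O4 in turn holds the three-carbon chain C5, C1, C2, with a double bond between C1 and C2. Around the benzene ring, C11 is bonded to C6, C10 is bonded to C12, and C8 is bonded to C10. The step as drawn is `c1cncc(-[c:12]2[c:6]([O:4][CH2:5][CH:1]=[CH2:2])[cH:11]c[cH:8][cH:10]2)c1>>C1=[CH:11][C:6](=[O:4])[C@@:12](c2cccnc2)([CH2:2][CH:1]=[CH2:5])[CH:10]=[CH:8]1`.

A: As drawn, from left to right, this step is a Claisen-type [3,3]-sigmatropic rearrangement of an allyl vinyl or allyl aryl ether, sulfide or amine.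

B: Then read the bonds off the drawing.

A: C12-C2 forms, joining the ring carbon that bears the pyridine ring to the terminal carbon of the chain, and O4-C5 breaks. C6-O4 rises to a double bond, C5-C1 rises to a double bond, and C1-C2 drops to a single bond. The chain stays in the molecule, now attached through C2, with its double bond between C1 and C5.

B: Now the ring.

A: It keeps its six atoms. C12 becomes a quaternary carbon, bonded to C6, C10, C2 and the pyridine ring. C12-C6 drops to a single bond, C8-C10 rises to a double bond, and C6 is now a carbonyl carbon.

B: Set out the terms for the numbers.

A: What follows is electronic energy at B3LYP-D3(BJ)/def2-SVP in the gas phase wherever nothing else is named, with each barrier counted from the minimum at the reactant end of the path. Bond orders are Wiberg bond orders in the IAO basis.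

B: Where do C12-C2 and O4-C5 stand at a point on the climb?

A: At 24% of the stretch of the path in which the bonds change the electronic energy at B3LYP-D3(BJ)/def2-SVP in the gas phase is 25.4 kcal/mol above the minimum at the reactant end of the path, with C12-C2 at 2.55 Å (bond order 0.10), O4-C5 at 1.88 Å (0.58).

B: Where does the transition state lie?

A: The transition state comes at 55% of the stretch of the path in which the bonds change.

B: How high is that saddle point?

A: The calculation gives a barrier of 32.6 kcal/mol in electronic energy above the minimum at the reactant end of the path at B3LYP-D3(BJ)/def2-SVP in the gas phase. Beside it stands a barrier of 39.6 kcal/mol in electronic energy above the minimum at the reactant end of the path at ωB97M-V/def2-TZVP//B3LYP-D3(BJ)/def2-SVP in the gas phase. The shape there is a chair: the six atoms of the ring in which C12-C2 forms and O4-C5 breaks lie roughly as in the chair form of cyclohexane.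

B: How far have the two bonds changed at that point?

A: The two forming and breaking bonds have made 57% of their change in bond order at the transition state, on average: by that measure (under 40% early, over 60% late) it is central; where it lies on the way, in per cent of the stretch, is another measure.

B: Look past the saddle point. What has become of C12-C2 and O4-C5?

A: At 75% of the stretch of the path in which the bonds change the electronic energy at B3LYP-D3(BJ)/def2-SVP in the gas phase is 30.1 kcal/mol above the minimum at the reactant end of the path, with C12-C2 at 2.00 Å (bond order 0.58), O4-C5 at 2.48 Å (0.09). At 75% of that stretch the path is not yet at its end: the energy there lies 13.2 kcal/mol above the minimum at the product end of the path. Next comes a reaction energy in electronic energy between the minima at the two ends of the path at B3LYP-D3(BJ)/def2-SVP in the gas phase that comes to 16.9 kcal/mol.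

B: Do the two bonds change together or one after the other?

A: Along the path C12-C2 lags behind O4-C5. O4-C5 is half changed at 33% of the stretch of the path in which the bonds change, and C12-C2 is half changed at 66% of that stretch.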